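`CC(=O)N[C:4](/[CH:6]=[CH:8]/COC[CH:5]=[CH2:3])=[CH2:7]`

Let us begin with what is drawn. C4 carries the amide nitrogen and stands between the methylene end C7 and the alkene carbon C6. C8, at the other end of that diene, carries a tether of a methylene, the ether oxygen and a second methylene. The tether ends on C5, whose partner C3 is a terminal methylene. Here is the step: `CC(=O)N[C:4](/[CH:6]=[CH:8]/COC[CH:5]=[CH2:3])=[CH2:7]>>CC(=O)N[C:4]1=[CH:6][C@H:8]2COC[C@H:5]2[CH2:3][CH2:7]1`. The step drawn here, read from left to right, is an intramolecular Diels-Alder reaction. Reading the two sides, C8-C5 forms and C7-C3 forms; C6-C4 rises to a double bond, while C8-C6, C4-C7 and C5-C3 each drop to a single bond.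

The forecaster judged the dienophile to be unactivated, and it reasoned that no strong electronic matching with the amide-bearing diene would arise. It reasoned that the barrier would be set mostly by lost conjugation and by the distortion needed to bring C7 toward C3 and C8 toward C5. The forecaster thought that trading two pi bonds for two sigma bonds should take the step strongly downhill, and it expected the loss of conjugation to temper that slightly.

We now fix the setting, unless another is named: electronic energy, ωB97M-V/def2-TZVP//B3LYP-D3(BJ)/def2-SVP, the gas phase, with a barrier measured from the reactant at its lowest located minimum. The climb to the saddle point comes out as a 25.2 kcal/mol barrier above the reactant at its lowest located minimum, in electronic energy at ωB97M-V/def2-TZVP//B3LYP-D3(BJ)/def2-SVP in the gas phase. The blind forecast of 24.0 kcal/mol for the barrier in electronic energy above the reactant at its lowest located minimum at ωB97M-V/def2-TZVP//B3LYP-D3(BJ)/def2-SVP in the gas phase turned out 1.2 kcal/mol too low, which counts as a hit.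

Now we step through the kinds of energy for this one saddle point. Zero-point energy comes in with a 26.1 kcal/mol barrier above the reactant at its lowest located minimum, in electronic energy with zero-point energy at ωB97M-V/def2-TZVP//B3LYP-D3(BJ)/def2-SVP in the gas phase. Next we write a 24.7 kcal/mol barrier above the reactant at its lowest located minimum, in enthalpy at ωB97M-V/def2-TZVP//B3LYP-D3(BJ)/def2-SVP in the gas phase. The harmonic treatment brings a 29.3 kcal/mol barrier above the reactant at its lowest located minimum, in free energy (harmonic, 1 atm) at ωB97M-V/def2-TZVP//B3LYP-D3(BJ)/def2-SVP in the gas phase. Grimme's handling of the low modes brings a 28.2 kcal/mol barrier above the reactant at its lowest located minimum, in free energy (low modes after Grimme, 1 atm) at ωB97M-V/def2-TZVP//B3LYP-D3(BJ)/def2-SVP in the gas phase. The standard state of a free energy for a dissolved species is the fixed reference concentration to which every species is referred. On the molar standard state, the low-mode treatment has a 28.2 kcal/mol barrier above the reactant at its lowest located minimum, in free energy (low modes after Grimme, 1 M) at ωB97M-V/def2-TZVP//B3LYP-D3(BJ)/def2-SVP in the gas phase.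

We keep the structures and change the level: on the geometries optimised at B3LYP-D3(BJ)/def2-SVP, the saddle point's and those of the minima on both sides, the barrier in electronic energy above the reactant at its lowest located minimum in the gas phase comes to 19.5 kcal/mol at B3LYP-D3(BJ)/def2-SVP, 22.2 kcal/mol at B3LYP-D3(BJ)/def2-TZVP, 19.1 kcal/mol at PBE0-D3(BJ)/def2-TZVP, 26.0 kcal/mol at ωB97X-D/def2-TZVP and 25.2 kcal/mol at ωB97M-V/def2-TZVP.

One more change remains for the board. Going from the gas phase to the SMD (solvation model based on density) continuum model of acetonitrile at B3LYP-D3(BJ)/def2-SVP, in electronic energy, moves the barrier, counted from the reactant at its lowest located minimum, by 0.0 kcal/mol: the two values count as about the same, and going from the gas phase to the SMD (solvation model based on density) continuum model of toluene at B3LYP-D3(BJ)/def2-SVP, in electronic energy, moves the barrier, counted from the reactant at its lowest located minimum, by 0.1 kcal/mol: the two values count as about the same.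

We end where the step leads. The path closes with a reaction energy that comes to -43.3 kcal/mol between the minima at the two ends of the path, in electronic energy at ωB97M-V/def2-TZVP//B3LYP-D3(BJ)/def2-SVP in the gas phase. The blind forecast of -38.0 kcal/mol for the reaction energy in electronic energy between the reactant and the product, each at its lowest located minimum at ωB97M-V/def2-TZVP//B3LYP-D3(BJ)/def2-SVP in the gas phase turned out 3.9 kcal/mol too high.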